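Notes on a ring opening.

The bonds at stake in `Fc1cccc([C:4]2=[CH:3][CH2:2][CH2:5]2)c1>>Fc1cccc([C:4]([CH:3]=[CH2:2])=[CH2:5])c1` are C2-C5, C2-C3, C3-C4 and C4-C5. Nothing has to be made from scratch here: no new pair of atoms gets joined. The one bond that breaks is C2-C5, the ring bond between the two methylene carbons. The other three stay as connections and change order: C2-C3 rises to a double bond, C4-C5 rises to a double bond, and C3-C4 drops to a single bond.

Read the reactant atom by atom. The ring has four members, all carbon. C4 and C3 carry the double bond, C3 bears one hydrogen, and C2 and C5 are the methylene carbons. C4 has no hydrogen and bears the aryl group, a phenyl ring with fluorine meta to the point of attachment.

On the product side the chain runs C5, C4, C3, C2, with no ring left among them. C5 and C2 are now terminal methylene ends, C3 still bears its one hydrogen, and C4 still bears the aryl group, so the product is a diene with the aryl group on an inner carbon.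

No hydrogen moves, and the aryl ring with its fluorine is the same on both sides. One molecule goes in and one comes out, an isomer of the reactant, with no partner involved. The labelled carbons go from one double bond among them to two. Everything happens within those four carbons, and what I want to know is how high the saddle point between the two ends stands.

Each number in a solvent rests on single points at the gas-phase geometries, in electronic energy at B3LYP-D3(BJ)/def2-SVP, and is set against the gas phase; the barrier is counted from the minimum at the reactant end of the path; up to 0.5 kcal/mol counts as about the same. The calculation finds a barrier of 35.5 kcal/mol in the gas phase for this ring opening. The conductor-like model lowers the barrier by 0.1 kcal/mol in acetonitrile and lowers it by 0.1 kcal/mol in toluene: both count as about the same as in the gas phase. SMD raises the barrier by 0.9 kcal/mol in acetonitrile and raises it by 1.0 kcal/mol in toluene. For toluene SMD leaves the barrier 1.1 kcal/mol above the conductor-like model's, the larger of the two gaps between the models. The charges are IAO charges. The labelled atoms are the four ring carbons of the reactant as drawn: at them C2-C5 breaks, C2-C3 rises to a double bond, C4-C5 rises to a double bond, and C3-C4 drops to a single bond. Signs aside, the labelled atoms bear about as much charge at the transition state as at the reactant end of the path. Take 100 steps computed alike whose labelled atoms bear about as much charge, signs aside, at the transition state: acetonitrile in the conductor-like model lowers the barrier in 51 of them, leaves it about the same in 33 and raises it in 16; this step is among the 33 with about the same barrier; in SMD acetonitrile raises this step's barrier.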